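What happens, bond by bond, when this ring gives up its sulfur: `CCO[C:5]1=[CH:3][C@@H:1](c2ccccc2)[S:7](=O)(=O)[CH2:6]1>>CCO[C:5](/[CH:3]=[CH:1]\c1ccccc1)=[CH2:6].O=[S:7]=O`?

Start at the reactant end of the path, with the ring just as drawn. The reactant is a five-membered ring holding four carbons and one sulfur. S7 carries two oxygens and is bonded to two carbons, C1 and C6. C1 bears the phenyl group and one hydrogen, and C6 is a methylene carbon. C1 is joined to C3, C6 is joined to C5, and C3 and C5 share the ring's one double bond. C5 also bears the ethoxy group. On the right of the arrow stand the diene `C=C(/C=C\c1ccccc1)OCC` and a small molecule of sulfur dioxide, `O=S=O`.

As drawn, from left to right, this step is a cheletropic loss of sulfur dioxide from a 3-sulfolene to a diene.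

Now compare the two sides, atom by atom. C1-S7 and C6-S7 break, and S7 leaves the carbon chain with both its oxygens. C1-C3 rises to a double bond. C5-C6 rises to a double bond. C3-C5 drops to a single bond. The ethoxy group and the phenyl group stay on their carbons.

To follow these changes we need a common footing. The level is B3LYP-D3(BJ)/def2-SVP in the gas phase and the energies are given in electronic energy, unless something else is named; a barrier is counted from the minimum at the reactant end of the path. Bond orders are Wiberg bond orders in the IAO basis.

The atoms to watch are S7, C1 and C6. At 3% of the stretch of the path in which the bonds change the electronic energy at B3LYP-D3(BJ)/def2-SVP in the gas phase is 5.0 kcal/mol above the minimum at the reactant end of the path, with C1-S7 at 1.98 Å (bond order 0.62), C6-S7 at 1.84 Å (0.73).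

Where does the transition state lie? The transition state comes at 48% of the stretch of the path in which the bonds change, and judged by how far the bond changes have come, the transition state is central. The climb to that saddle point is a barrier of 15.1 kcal/mol in electronic energy above the minimum at the reactant end of the path at B3LYP-D3(BJ)/def2-SVP in the gas phase. Beside it stands a barrier of 30.6 kcal/mol in electronic energy above the minimum at the reactant end of the path at ωB97M-V/def2-TZVP//B3LYP-D3(BJ)/def2-SVP in the gas phase.

S7 is bonded to two carbons in the reactant and to none in `O=[S:7]=O`. Do C1-S7 and C6-S7 change together or one after the other? Along the path C1-S7 changes before C6-S7. Which of the two has come further at the transition state? At the transition state, C6-S7 is less advanced than C1-S7. At which points of the stretch does each bond reach the midpoint of its change? C1-S7 reaches half of its change at 37% of the stretch of the path in which the bonds change, and C6-S7 reaches half of its change at 61% of that stretch. The path has a single stage.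

Turn now to S7 and its two carbon neighbours again. At 98% of the stretch of the path in which the bonds change the electronic energy at B3LYP-D3(BJ)/def2-SVP in the gas phase is 4.4 kcal/mol above the minimum at the reactant end of the path, with C1-S7 at 2.99 Å (bond order 0.02), C6-S7 at 2.61 Å (0.14). At 98% of that stretch the path is not yet at its end: the energy there lies 5.1 kcal/mol above the minimum at the product end of the path. The calculation gives a reaction energy of -0.7 kcal/mol in electronic energy between the minima at the two ends of the path at B3LYP-D3(BJ)/def2-SVP in the gas phase. With the geometries unchanged, a better level, ωB97M-V/def2-TZVP, gives this step a reaction energy of +11.9 kcal/mol. In electronic energy the step is therefore uphill, not downhill.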